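`C[c:11]1[n:2][n:5][cH:9][n:10][n:7]1.C[CH:3]=[CH2:4]>>C[C@:11]12[N:2]=[N:5][C@H:9]([N:10]=[N:7]1)[CH2:4][C@@H:3]2C`

`C[c:11]1[n:2][n:5][cH:9][n:10][n:7]1.N#CC[CH:3]=[CH2:4]>>C[C@:11]12[N:2]=[N:5][C@H:9]([N:10]=[N:7]1)[CH2:4][C@@H:3]2CC#N`

The two reactions drawn here belong to one class: read from left to right, each is a Diels-Alder reaction of an azine with an alkene or allene.

The single change between the two structures is the group on C3 of the alkene: a methyl group in the methyl member, a cyanomethyl group in the cyanomethyl member. The alkene of the methyl member is propene and that of the cyanomethyl member is allyl cyanide; in each, C3 is double-bonded to the terminal carbon C4. The other partner is one molecule for both members, a methyltetrazine: a six-membered ring of four nitrogens and two carbons, running C11, N2, N5, C9, N10, N7. C11 carries a methyl group and C9 a hydrogen. In both members two bonds form, C11-C3 and C9-C4, and these span the ring from one ring carbon to the other. The varied group therefore sits directly on an atom that gains a bond. C3-C4 drops to a single bond. N2-N5 and N7-N10 each rise to a double bond, while C11-N2, C11-N7, N5-C9 and N10-C9 drop to single bonds. Each product is a bicycle with C11 and C9 as bridgeheads, linked by three two-atom bridges: N2-N5, N7-N10 and C3-C4.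

Which barrier is the lower is said only for gaps over 1.0 kcal/mol; either member's barrier starts from the separated molecules; one set of geometries, from B3LYP-D3(BJ)/def2-SVP, serves both kinds of energy, and the harmonic frequencies come from there too; the barriers are given at B3LYP-D3(BJ)/def2-SVP, in the gas phase, all of them; a free energy here means 298.15 K and an ideal gas at 1 atm for every molecule; two freely moving molecules have become one body at the saddle point, which trades translation and rotation for vibration, and the free energy counts this trade where the electronic energy does not.

The methyl member's barrier stands at 9.7 kcal/mol and the cyanomethyl member's at 11.4 kcal/mol in electronic energy, a gap of 1.7 kcal/mol with the methyl member as the lower.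

The methyl member comes to a barrier of 25.8 kcal/mol in free energy, the cyanomethyl member to one of 27.7 kcal/mol; between the two lies a gap of 1.9 kcal/mol, the methyl member being the lower.

The change from electronic energy to free energy moves the methyl member's barrier by +16.1 kcal/mol and the cyanomethyl member's by +16.3 kcal/mol: the gap (the cyanomethyl member's barrier less the methyl member's) goes from +1.7 kcal/mol to +1.9 kcal/mol and so moves by 0.2 kcal/mol.

Taking the counted pairs of the class together, 319 pairs of 277 reactions, the sizes of the moves have these medians: 15.9 kcal/mol for a barrier, 0.6 kcal/mol for a gap; for eight of ten gaps the move is 1.1 kcal/mol or less; 193 of the pairs have a gap that is called in electronic energy: in free energy the order is kept in 157 of these, turned round in none and too close to call in 36; this pair is one of those counted.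

Where a further pair of the class comes in, carry the gap over from electronic energy to free energy unchanged and allow 1.1 kcal/mol, which covers eight cases of ten; a single barrier is another matter: its median move, 15.9 kcal/mol, is at least twice the gap's, 0.6 kcal/mol; these numbers leave aside how near the harmonic treatment comes to the truth.

For this pair the gap's move is 0.2 kcal/mol: within the 1.1 kcal/mol that covers eight cases of ten; the order of the two holds, with the methyl member the lower in electronic energy as in free energy.

How often such an estimate holds was counted on some computed cases of the class; for further cases it may hold less often.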